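`N#C[C:7]#[N+:1][O-:9].CO[C:3]1=[CH:6]CCCC1=O`

Look at the ring of five atoms in which everything happens: C7, N1 and O9 from `N#C[C:7]#[N+:1][O-:9]`, and C3 and C6 from `CO[C:3]1=[CH:6]CCCC1=O`. You can read the changes straight off the drawings. C7-C3 forms, and O9-C6 forms. C7-N1 drops to a double bond, and C3-C6 drops to a single bond. C3 carries the methoxy group and sits next to the ketone carbon; C6 carries a hydrogen; C7 carries the cyano group. What comes of it is `CO[C@:3]12C(=O)CCC[C@H:6]1[O:9][N:1]=[C:7]2C#N`, where a new ring of five shares an edge with the old ring of six.

Now the question for today. How high is the barrier of this step? And is there only one number that deserves the name? There is one saddle point, yet you will meet it quoted in several ways, so you need a convention before any number. Here it is: the level is ωB97M-V/def2-TZVP//B3LYP-D3(BJ)/def2-SVP in the gas phase and the energies are given in electronic energy, unless something else is named; a barrier is counted from the separated molecules.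

Start with the bare quantity. At the saddle point the calculation finds a barrier of 15.2 kcal/mol in electronic energy above the separated molecules at ωB97M-V/def2-TZVP//B3LYP-D3(BJ)/def2-SVP in the gas phase. What does the zero-point energy do to it? As it turns out, going from electronic energy to electronic energy with zero-point energy at B3LYP-D3(BJ)/def2-SVP in the gas phase moves the barrier, counted from the separated molecules, by 0.3 kcal/mol, which counts as about the same. The next kind to take is the enthalpy. The enthalpy of activation is the heat content of the transition state minus that of the starting molecules, thermal energy of motion included. For our step, going from electronic energy to enthalpy at B3LYP-D3(BJ)/def2-SVP in the gas phase moves the barrier, counted from the separated molecules, by 0.6 kcal/mol, which counts as about the same.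

Then you go on to the free energy, and here you must watch the bookkeeping closely. With every vibration treated as harmonic, going from electronic energy to free energy (harmonic, 1 atm) at B3LYP-D3(BJ)/def2-SVP in the gas phase raises the barrier, counted from the separated molecules, by 10.9 kcal/mol. The number you then quote is a barrier of 26.0 kcal/mol in free energy (harmonic, 1 atm) above the separated molecules at ωB97M-V/def2-TZVP//B3LYP-D3(BJ)/def2-SVP in the gas phase.

Which standard state did you choose? That matters too. Keep the harmonic treatment, change the standard state, and you obtain a barrier of 24.1 kcal/mol in free energy (harmonic, 1 M) above the separated molecules at ωB97M-V/def2-TZVP//B3LYP-D3(BJ)/def2-SVP in the gas phase.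

And the softest vibrations? They can be handled in another way, and that gives two further entries, one for each standard state. One of them is a barrier of 24.8 kcal/mol in free energy (low modes after Grimme, 1 M) above the separated molecules at ωB97M-V/def2-TZVP//B3LYP-D3(BJ)/def2-SVP in the gas phase. The other, for the same saddle point, is a barrier of 26.7 kcal/mol in free energy (low modes after Grimme, 1 atm) above the separated molecules at ωB97M-V/def2-TZVP//B3LYP-D3(BJ)/def2-SVP in the gas phase.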